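Let us begin at the board with the drawing itself and look at which groups sit on the reacting atoms. The whole reaction, with its labels, is `[CH2:2]=[CH:1][CH:3]=[CH2:8].COC(=O)[C:6](SC)=[CH2:7]>>COC(=O)[C@@:6]1(SC)[CH2:8][CH:3]=[CH:1][CH2:2][CH2:7]1`. The diene is `[CH2:2]=[CH:1][CH:3]=[CH2:8]`: its two ends, C2 and C8, are methylene carbons, and its inner carbons C1 and C3 carry hydrogen alone. The dienophile is `COC(=O)[C:6](SC)=[CH2:7]`. One of its alkene carbons, C7, is a bare methylene end. The other, C6, carries two groups at once, an ester group and a thiomethyl group.

Now we join the two molecules up. C2 meets C7, C8 meets C6, and two bonds form, C2-C7 and C8-C6. In the drawing C1-C3 rises to a double bond, and C1-C2, C3-C8 and C7-C6 drop to single bonds. What we get is a ring of six atoms, with C6 as a ring carbon holding both of its groups.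

Where, then, is the fork? The new bonds are the same on both paths, and the paths differ by name. On the endo path the methoxycarbonyl group, our ester group, points towards the diene's two inner carbons, and on the exo path it points away from them. The product side of the endo path is `COC(=O)[C@@:6]1(SC)[CH2:8][CH:3]=[CH:1][CH2:2][CH2:7]1`, and that of the exo path is `COC(=O)[C@:6]1(SC)[CH2:8][CH:3]=[CH:1][CH2:2][CH2:7]1`. The two drawings are mirror images, but the sense drawn for the stereocentre at C6 is arbitrary, as each path gives both enantiomers.

The forecaster reasoned that the choice would come down to which group on C6 would lie over the diene. It reasoned that an endo ester group would offer its carbonyl to C1 and C3 for overlap. It also thought that the thiomethyl group on the same carbon would twist the ester group and weaken that overlap. The forecaster thought that the sulfur would bring lone-pair repulsion against the diene on the exo path. It expected that the endo path would have the lower barrier. The forecaster judged that the gap would be narrow.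

The level is ωB97M-V/def2-TZVP//B3LYP-D3(BJ)/def2-SVP in the gas phase, the energies are given in electronic energy and a barrier is counted from the separated molecules, unless something else is named. On the two barriers, the blind forecast that the endo path would have the lower barrier holds: the barrier in electronic energy above the separated molecules at ωB97M-V/def2-TZVP//B3LYP-D3(BJ)/def2-SVP in the gas phase on the exo path, 17.0 kcal/mol, is higher than that on the endo path, 15.9 kcal/mol. For the size of the gap, the blind forecast of 1.3 kcal/mol for the gap by which the endo path would lie below the other, both barriers taken in electronic energy above the separated molecules at ωB97M-V/def2-TZVP//B3LYP-D3(BJ)/def2-SVP in the gas phase, came out 0.2 kcal/mol too large, which counts as a hit.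

Now we write the gap itself on the board. The barrier in electronic energy above the separated molecules at ωB97M-V/def2-TZVP//B3LYP-D3(BJ)/def2-SVP in the gas phase of the exo path lies 1.1 kcal/mol above that of the endo path, and the endo path is favoured over the exo path, of the paths computed. This verdict belongs to that one level. Only a minority of the levels tried name the same path. Take the level of the geometries themselves. The barrier in electronic energy above the separated molecules at B3LYP-D3(BJ)/def2-SVP in the gas phase on the exo path, 8.2 kcal/mol, is lower than that on the endo path, 9.5 kcal/mol.

We write down the products next. The reaction energy in electronic energy between the separate, relaxed molecules of the two sides at ωB97M-V/def2-TZVP//B3LYP-D3(BJ)/def2-SVP in the gas phase on the endo path, -48.3 kcal/mol, and that on the exo path, -48.3 kcal/mol, are about the same.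

On to the saddle points, where on both paths the reacting atoms form a ring of six atoms. We need two measures here: by bond order is meant the Wiberg bond order in the IAO basis, by charge the IAO charge, at B3LYP-D3(BJ)/def2-SVP. How far along the path do the two structures stand? The transition state is early in both paths. Next we look for what the two have in common. The two paths are about the same in the mean share of their change in bond order that the two forming bonds have made, the charge on C2, the charge on C7 and the charge on C6, all at the transition state.

Then we turn to what differs. We take the forming bonds C2-C7 and C8-C6 one path at a time. At the endo transition state, C2-C7 is further along than C8-C6, and C2-C7 is further along than C8-C6 at the exo transition state. How evenly do the two bonds share their progress on each path? The synchronicity at the exo transition state, 0.40, is smaller than that at the endo transition state, 0.69.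

Now the diene end that meets C6. The charge on C8 at the endo transition state, -0.25 e, is more positive than that at the exo transition state, -0.30 e. Does the charge on C8 go along with the barrier here?

In this pair the lower barrier in electronic energy above the separated molecules at ωB97M-V/def2-TZVP//B3LYP-D3(BJ)/def2-SVP in the gas phase goes with the less negative charge on C8 at the transition state.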